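`COC[N:7]([CH:2]=[O:6])[Si:9](C)(C)C`

Three groups sit on nitrogen N7 of the reactant: a methoxymethyl group, a formyl group and a trimethylsilyl group. `COC[N:7]([CH:2]=[O:6])[Si:9](C)(C)C>>COC/[N:7]=[CH:2]/[O:6][Si:9](C)(C)C` The step drawn here, read from left to right, is a 1,3-shift of a silyl group from nitrogen to oxygen. The reactant is a formamide whose nitrogen carries no hydrogen. N7 has three single bonds: to C2, to Si9 and to the methylene carbon of the methoxymethyl group. That methylene carbon is joined to an ether oxygen, which bears a methyl group. C2 is the formyl carbon, with one hydrogen, a single bond to N7 and a double bond to O6. O6 is a carbonyl oxygen bonded to C2 alone. Si9 bears three methyl groups and has N7 as its fourth neighbour. Neither molecule carries a formal charge, and both sides contain the same atoms, so the two are isomers. Four bonds change, all among the atoms Si9, N7, C2 and O6. The Si9-N7 bond breaks, and the Si9-O6 bond forms. N7-C2 rises to a double bond, and C2-O6 drops to a single bond. The methoxymethyl chain, the three methyl groups on silicon and the hydrogen on C2 stand unchanged on both sides. The product is a silyl imidate. New in it are the silicon-oxygen single bond and the carbon-nitrogen double bond, which is drawn with the methoxymethyl group on N7 trans to O6 on C2. N7 now has two neighbours, O6 links C2 to Si9, and the silicon has no bond to nitrogen. In this class one molecule passes through the saddle point; level, geometries and harmonic frequencies: B3LYP-D3(BJ)/def2-SVP, gas phase; both barriers count from the reactant at its lowest located minimum. Added here is the change in zero-point energy, the energy that a molecule's vibrations keep even at absolute zero. This reaction's barrier: 24.0 kcal/mol in electronic energy, 23.4 kcal/mol with zero-point energy; the correction is -0.6 kcal/mol. In the 104 reactions counted for this class the median correction is -0.5 kcal/mol, four in five from -0.8 kcal/mol to -0.3 kcal/mol. What to try on a further reaction of the class: take off 0.5 kcal/mol, allow a margin of 0.3 kcal/mol; at least four cases in five stayed inside that. For this reaction the median correction gives 23.5 kcal/mol, the computed barrier 23.4 kcal/mol: a gap of 0.1 kcal/mol, inside the margin.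

How often such an estimate holds was counted on some computed cases of the class; for further cases it may hold less often.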